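`O=[N+]([O-])c1cccc([C:2]#[N+:7][O-:9])c1.COC(=O)[C:1]#[C:5]C(F)(F)F`

Two bonds have to be made in this step, C2-C1 and O9-C5; in the drawn structures nothing is broken outright. The reaction is `O=[N+]([O-])c1cccc([C:2]#[N+:7][O-:9])c1.COC(=O)[C:1]#[C:5]C(F)(F)F>>COC(=O)[c:1]1[c:2](-c2cccc([N+](=O)[O-])c2)[n:7][o:9][c:5]1C(F)(F)F`. In `O=[N+]([O-])c1cccc([C:2]#[N+:7][O-:9])c1` the carbon C2 is attached to the nitrophenyl ring and is drawn with a triple bond to N7, which carries a formal positive charge, and O9 at the end of the chain carries the formal negative charge. In `COC(=O)[C:1]#[C:5]C(F)(F)F` the triple bond C1-C5 has the methyl ester group on C1 and the trifluoromethyl group on C5. The product `COC(=O)[c:1]1[c:2](-c2cccc([N+](=O)[O-])c2)[n:7][o:9][c:5]1C(F)(F)F` is drawn as a ring of five atoms, in which the carbon that bears the ester group is joined to the carbon that bears the nitrophenyl group, and the ring oxygen is joined to the carbon that bears the trifluoromethyl group. At the saddle point the reacting atoms form a ring of five atoms.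

The saddle point and the minima on both sides of it were optimised at B3LYP-D3(BJ)/def2-SVP in the gas phase, and every other level discussed below is a single point on those structures. As to convention, energies are given in electronic energy at B3LYP-D3(BJ)/def2-SVP in the gas phase, unless something else is named, and a barrier is counted from the separated molecules. What a review has to ask of such a case is limited. How high is the barrier at the level of the optimisation? By how much does that number differ once another level is applied to the same set of structures?

The shifts are taken with the two further levels of the first family ahead of the two of the second. To begin, going from B3LYP-D3(BJ)/def2-SVP to B3LYP/6-31G(d)//B3LYP-D3(BJ)/def2-SVP, in electronic energy in the gas phase, raises the barrier, counted from the separated molecules, by 8.1 kcal/mol. With the dispersion term kept, going from B3LYP-D3(BJ)/def2-SVP to B3LYP-D3(BJ)/6-31G(d)//B3LYP-D3(BJ)/def2-SVP, in electronic energy in the gas phase, lowers the barrier, counted from the separated molecules, by 1.4 kcal/mol. In the second family, going from B3LYP-D3(BJ)/def2-SVP to ωB97X-D/6-311+G(d,p)//B3LYP-D3(BJ)/def2-SVP, in electronic energy in the gas phase, raises the barrier, counted from the separated molecules, by 5.7 kcal/mol. Finally, going from B3LYP-D3(BJ)/def2-SVP to ωB97X-D/def2-TZVP//B3LYP-D3(BJ)/def2-SVP, in electronic energy in the gas phase, raises the barrier, counted from the separated molecules, by 7.8 kcal/mol.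

What is shown is one saddle point at five levels, and nothing beyond that case is claimed. As for the barriers themselves, with the saddle point and the minima on both sides kept as optimised at B3LYP-D3(BJ)/def2-SVP, the barrier in electronic energy above the separated molecules in the gas phase comes to 3.8 kcal/mol at B3LYP-D3(BJ)/def2-SVP, 11.9 kcal/mol at B3LYP/6-31G(d), 2.4 kcal/mol at B3LYP-D3(BJ)/6-31G(d), 9.5 kcal/mol at ωB97X-D/6-311+G(d,p) and 11.5 kcal/mol at ωB97X-D/def2-TZVP.

The remaining question is what the step releases. At the level of the optimisation the calculation gives a reaction energy of -85.0 kcal/mol in electronic energy between the separate, relaxed molecules of the two sides at B3LYP-D3(BJ)/def2-SVP in the gas phase. The first single point yields a reaction energy of -79.4 kcal/mol in electronic energy between the separate, relaxed molecules of the two sides at B3LYP/6-31G(d)//B3LYP-D3(BJ)/def2-SVP in the gas phase. Next stands a reaction energy of -88.3 kcal/mol in electronic energy between the separate, relaxed molecules of the two sides at B3LYP-D3(BJ)/6-31G(d)//B3LYP-D3(BJ)/def2-SVP in the gas phase. The second family opens with a reaction energy of -85.6 kcal/mol in electronic energy between the separate, relaxed molecules of the two sides at ωB97X-D/6-311+G(d,p)//B3LYP-D3(BJ)/def2-SVP in the gas phase. The series closes with a reaction energy of -84.1 kcal/mol in electronic energy between the separate, relaxed molecules of the two sides at ωB97X-D/def2-TZVP//B3LYP-D3(BJ)/def2-SVP in the gas phase.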